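Looking at `O=c1o[cH:2][c:8](-c2ccccc2)[cH:6][cH:9]1.OC[C:3]#[CH:1]>>O=C1O[C@@H:2]2[C:8](c3ccccc3)=[CH:6][C@H:9]1[CH:1]=[C:3]2CO`, the forecaster pictured the ring as a four-carbon unit with C2 and C9 at its ends. The alkyne would supply the two-carbon unit.

Let us read the drawing together before we go on. The ring has six atoms: the carbonyl carbon, the ring oxygen, C2, C8, C6 and C9. C2 sits next to the ring oxygen, C8 carries the phenyl group, and C9 sits next to the carbonyl carbon. In the alkyne, C1 is the terminal carbon and C3 carries the hydroxymethyl group. The step drawn here, read from left to right, is a Diels-Alder reaction of a 2-pyrone with an alkyne. Partner A is `O=c1[cH:9][cH:6][c:8](-c2ccccc2)[cH:2]o1`, which bears C2, C6, C8 and C9, and partner B is `[CH:1]#[C:3]CO`, which bears C1 and C3. Two bonds form, C9-C1 and C2-C3. On the drawing, C6-C8 rises to a double bond, while C9-C6 and C8-C2 drop to single bonds. The triple bond C1-C3 is drawn as a double bond in the product.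

Now we follow the forecaster's reasoning on the barrier. The forecaster reasoned that the ring would have to surrender a good part of its delocalization energy. That cost should push the barrier above that of a simple open-chain diene. The forecaster judged the alkyne to be an unactivated partner with a weakly perturbing hydroxymethyl group. No strong donor-acceptor pairing would be there to lower the barrier. The forecaster also thought alkynes somewhat poorer partners than alkenes, since a linear partner should overlap less favorably at long range. Those costs would fix its guess for the barrier, counted from the encounter complex.

Next come the lengths. C1 was expected to carry the larger orbital coefficient of the two alkyne carbons. The forecaster mistook C9 for the electron-poorer end of the ring unit, which in this pyrone is C2. On that premise, the pairing of C1 with C9 should develop first, and C2-C3 would lag. The forecaster concluded that C9-C1 would be the shorter of the two forming bonds at the transition state. The forecaster expected the loss of delocalization to be felt midway along the path. The transition state should then be central.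

We turn to the calculation and begin with the geometry. It locates a saddle point with a single imaginary frequency of 482i cm-1. In that structure we read a C9-C1 distance of 2.27 Å at the transition state. The forecast of 2.20 Å for C9-C1 is 0.07 Å shorter than the calculated value and counts as a hit. On the other side of the ring we read a C2-C3 distance of 2.19 Å. The forecast of 2.32 Å for C2-C3 is 0.13 Å longer than the calculated value and counts as a hit. C2-C3 at the transition state, 2.19 Å, is shorter than C9-C1, 2.27 Å. The forecast that C9-C1 would be the shorter of the two does not hold. In the motion across the saddle point, C9-C1 makes up 45% of the stretching of the two forming bonds in the imaginary mode, and C2-C3 makes up 55% of the stretching of the two forming bonds in the imaginary mode. We then look at the product, with a C9-C1 distance of 1.53 Å at the product end of the path and a C2-C3 distance of 1.52 Å.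

What does the climb cost? Unless something else is named, an energy here is a free energy (harmonic, 1 M) at ωB97M-V/def2-TZVP on geometries from B3LYP-D3(BJ)/def2-SVP in the gas phase, and a barrier is counted from the complex of the two partners. We begin with the price of reshaping the molecules: the electronic distortion energy of partner B at B3LYP-D3(BJ)/def2-SVP in the gas phase, 12.3 kcal/mol, is smaller than that of partner A, 18.4 kcal/mol. Against that price stands an electronic interaction energy of -14.6 kcal/mol between the two distorted partners at the transition state at B3LYP-D3(BJ)/def2-SVP in the gas phase. Turning to the frontier orbitals, the gap from the HOMO of partner B to the LUMO of partner A at B3LYP-D3(BJ)/def2-SVP, 5.5 eV, is smaller than the gap from the HOMO of partner A to the LUMO of partner B at B3LYP-D3(BJ)/def2-SVP, 6.8 eV. Counted from the separated molecules, the calculation has a barrier of 16.0 kcal/mol in electronic energy above the separated molecules at B3LYP-D3(BJ)/def2-SVP in the gas phase. For the step itself we write on the board a barrier of 28.9 kcal/mol in free energy (harmonic, 1 M) above the complex of the two partners at ωB97M-V/def2-TZVP//B3LYP-D3(BJ)/def2-SVP in the gas phase. The blind forecast of 30.0 kcal/mol for the barrier in free energy (harmonic, 1 M) above the complex of the two partners at ωB97M-V/def2-TZVP//B3LYP-D3(BJ)/def2-SVP in the gas phase lies 1.1 kcal/mol over the calculated value and counts as a hit. At the end of the path we come to a -29.2 kcal/mol reaction energy in free energy (harmonic, 1 M) between the minima at the two ends of the path at ωB97M-V/def2-TZVP//B3LYP-D3(BJ)/def2-SVP in the gas phase.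

Last, we ask how far the bonds have come at the saddle point. The bond orders are of Wiberg's kind, in the IAO basis and the charges are IAO charges, at B3LYP-D3(BJ)/def2-SVP. The two new bonds carry a bond order of 0.31 for C9-C1 at the transition state and a bond order of 0.34 for C2-C3. Around the ring we find a bond order of 1.39 for C6-C8, a bond order of 1.42 for C9-C6 and a bond order of 1.33 for C8-C2. The alkyne keeps a bond order of 2.45 for C1-C3. C9-C1 has covered 32% of the way to its product bond order, and C2-C3 has covered 35% of the way to its product bond order. On average the two forming bonds stand at 33% of their change in bond order. At the transition state, C2-C3 and C9-C1 are about equally far along, and along the path the bonds change in one stage. On the character of the saddle point, the blind forecast that the transition state would be central does not hold: this is an early transition state.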